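When I look at a step like this, I start with what sits around the atoms that react. In `C[N+:1](=[CH2:9])[CH-:2]/[C:5](C)=[C:3](/C#N)[CH3:7]`, the nitrogen N1 carries a methyl group and is bonded to two further carbons: the methylene end C9, drawn with a double bond to N1, and C2, which bears the negative charge. C2 is joined to C5, which has a methyl group of its own and a double bond to C3. C3 holds a cyano group and the methyl carbon C7, and H7 is one of the hydrogens on that methyl group.

The full change as drawn is `C[N+:1](=[CH2:9])[CH-:2]/[C:5](C)=[C:3](/C#N)[CH3:7]>>C[N:1]([CH3:9])/[CH:2]=[C:5](/C)[C:3](C#N)=[CH2:7]`. The step drawn here, read from left to right, is a [1,6] shift of hydrogen from a methyl group, cis to the dipole on the far carbon of the vinyl group, to the methylene end of a vinyl azomethine ylide, giving an N-methyl-1-aminodiene. Counting along the chain from C7 through C3, C5, C2 and N1 to C9 gives six atoms, with the hydrogen leaving one end and arriving at the other. H7-C7 breaks and H7-C9 forms. The drawing also shows a reshuffling of the chain: C7-C3 rises to a double bond, C5-C2 rises to a double bond, C3-C5 drops to a single bond and N1-C9 drops to a single bond.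

The saddle point and the minima on both sides were optimised at B3LYP-D3(BJ)/def2-SVP in the gas phase. The other two levels, M06-2X/6-311+G(d,p) and M06-2X/6-31G(d), are single points on those structures. How high is the barrier at each level? How far apart do the values lie?

For everything below, energies are given in electronic energy at B3LYP-D3(BJ)/def2-SVP in the gas phase and a barrier is counted from the minimum at the reactant end of the path, unless something else is named. The geometry's own level puts this hydrogen shift at a barrier of 4.8 kcal/mol at B3LYP-D3(BJ)/def2-SVP in the gas phase, in electronic energy, above the minimum at the reactant end of the path. The single point with the first of the other two basis sets comes to a barrier of 7.1 kcal/mol at M06-2X/6-311+G(d,p)//B3LYP-D3(BJ)/def2-SVP in the gas phase, in electronic energy, above the minimum at the reactant end of the path. With the remaining basis set, the calculation arrives at a barrier of 5.7 kcal/mol at M06-2X/6-31G(d)//B3LYP-D3(BJ)/def2-SVP in the gas phase, in electronic energy, above the minimum at the reactant end of the path.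

Now for the energy of the product, `C=C(C#N)/C(C)=C\N(C)C`, against the starting material. The geometry's own level has a reaction energy of -15.6 kcal/mol at B3LYP-D3(BJ)/def2-SVP in the gas phase, in electronic energy, between the minima at the two ends of the path. The same pair of structures carries a reaction energy of -17.9 kcal/mol at M06-2X/6-311+G(d,p)//B3LYP-D3(BJ)/def2-SVP in the gas phase, in electronic energy, between the minima at the two ends of the path. The last level gives a reaction energy of -19.1 kcal/mol at M06-2X/6-31G(d)//B3LYP-D3(BJ)/def2-SVP in the gas phase, in electronic energy, between the minima at the two ends of the path.

Back to the barrier, the number a chemist planning a reaction reaches for. How large is the difference at each single point, taking the geometry's own level as the base? With B3LYP-D3(BJ)/def2-SVP as the reference, M06-2X/6-311+G(d,p)//B3LYP-D3(BJ)/def2-SVP gives a barrier, counted from the minimum at the reactant end of the path, that is 2.3 kcal/mol higher, in electronic energy in the gas phase. And for the remaining level? With B3LYP-D3(BJ)/def2-SVP as the reference, M06-2X/6-31G(d)//B3LYP-D3(BJ)/def2-SVP moves the barrier, counted from the minimum at the reactant end of the path, by no more than 0.9 kcal/mol, in electronic energy in the gas phase: the two values count as about the same.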